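Student: How does the computed barrier of this fragmentation differ from one level of theory to another?

Tutor: Start with the bonds. In `C[C:8](N)([NH2:2])[CH2:5][CH:3]=O` one bond has to be made, namely N2-C3, which forms between an amino nitrogen and the aldehyde carbon. Two bonds have to go: C5-C3 breaks, and C8-N2 breaks. C8-C5 rises to a double bond. Read the result off the atoms. C3 keeps its oxygen and takes up N2, which gives `NC=O`. C8 keeps its methyl group and its other amino group and is now doubly bonded to C5, which gives `C=C(C)N`. The whole change is `C[C:8](N)([NH2:2])[CH2:5][CH:3]=O>>C[C:8](N)=[CH2:5].O=[CH:3][NH2:2]`.

The four labelled atoms N2, C3, C5 and C8 are joined in a chain in the reactant, and the new bond links the two ends of that chain. At the saddle point the reacting atoms form a ring of four atoms.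

Now to your question, which needs a convention for the energies. For everything below, the level is B3LYP-D3(BJ)/def2-SVP in the gas phase and the energies are given in electronic energy, unless something else is named; a barrier is counted from the minimum at the reactant end of the path. The saddle point and the minima on both sides of it were optimised at that level; each other level is a single point on those same structures.

What is open, then? What does the dispersion term do to the barrier? What does going over to each of the two levels with the triple-zeta basis set do to it? And how high is the barrier at each level?

Take the dispersion term as the opening item: at B3LYP-D3(BJ)/def2-SVP, in electronic energy, the D3(BJ) dispersion term moves the barrier, counted from the minimum at the reactant end of the path, by 0.0 kcal/mol, which counts as about the same.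

Next comes the Minnesota level: set against B3LYP-D3(BJ)/def2-SVP, M06-2X/def2-TZVP//B3LYP-D3(BJ)/def2-SVP raises the barrier, counted from the minimum at the reactant end of the path, by 4.6 kcal/mol, both in electronic energy in the gas phase.

Then the range-separated level: set against B3LYP-D3(BJ)/def2-SVP, ωB97M-V/def2-TZVP//B3LYP-D3(BJ)/def2-SVP raises the barrier, counted from the minimum at the reactant end of the path, by 4.1 kcal/mol, both in electronic energy in the gas phase.

With the shifts told, here are the barriers themselves, level by level: the barrier in electronic energy above the minimum at the reactant end of the path in the gas phase, always with the saddle point and the minima on both sides as optimised at B3LYP-D3(BJ)/def2-SVP, comes to 41.6 kcal/mol at B3LYP-D3(BJ)/def2-SVP, 41.7 kcal/mol at B3LYP/def2-SVP, 46.3 kcal/mol at M06-2X/def2-TZVP and 45.7 kcal/mol at ωB97M-V/def2-TZVP.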